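`COC(=O)[N:9]=[N+:2]=[N-:5].CC(=O)N[CH:4]=[CH2:7]`

We begin with the ring of five atoms in which the bonds change: N9, N2 and N5 from the azide, C4 and C7 from the alkene. Here is the step as drawn, on the board: `COC(=O)[N:9]=[N+:2]=[N-:5].CC(=O)N[CH:4]=[CH2:7]>>COC(=O)[N:9]1[N:2]=[N:5][CH2:7][C@H:4]1NC(C)=O`. As drawn, from left to right, this step is a 1,3-dipolar cycloaddition of an azide to an alkene. Let us read the two reactants atom by atom. In the azide `COC(=O)[N:9]=[N+:2]=[N-:5]` the chain of three nitrogens runs N9, N2, N5; N9 carries the ester group, N2 bears the formal positive charge and N5 the formal negative charge. In the alkene `[CH2:7]=[CH:4]NC(C)=O` C4 carries the nitrogen of the amide group, and C7 is the bare methylene end of the double bond. Comparing the two sides of the arrow, we find two new bonds: N9-C4 closes on one side of the ring and N5-C7 on the other. N9-N2 drops to a single bond, and C4-C7 drops to a single bond. In `COC(=O)[N:9]1[N:2]=[N:5][CH2:7][C@H:4]1NC(C)=O` the formal charges are gone, C4 is bonded to two nitrogens, N9 and the amide nitrogen, and the ring holds five atoms.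

Two conventions belong on the board now. Here the level is B3LYP-D3(BJ)/def2-SVP in the gas phase, energies are told in electronic energy and a barrier is measured from the complex of the two partners, save where something else is named. By bond order is meant the Wiberg bond order in the IAO basis.

We keep our eyes on N9-C4 and N5-C7 and stop at one point on the climb. 25% into the stretch of the path in which the bonds change, the electronic energy at B3LYP-D3(BJ)/def2-SVP in the gas phase stands at 19.4 kcal/mol above the complex of the two partners; N9-C4 is 2.38 Å long (bond order 0.14), N5-C7 is 2.28 Å long (0.23).

Where does the transition state lie? The transition state lies at 39% of the stretch of the path in which the bonds change. Its height comes next. The calculation finds a 21.0 kcal/mol barrier at B3LYP-D3(BJ)/def2-SVP in the gas phase, in electronic energy, above the complex of the two partners. Right beside it we write a 25.4 kcal/mol barrier at ωB97M-V/def2-TZVP//B3LYP-D3(BJ)/def2-SVP in the gas phase, in electronic energy, above the complex of the two partners. How does that place the transition state between early and late? Early or late is judged here by the bond orders: on average the two forming bonds have come 33% of their way at the transition state (early under 40%, late over 60%), which makes it early; the place on the way, in per cent of the stretch, is a second measure.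

Now to N9-C4 and N5-C7 at that saddle point. Which of them has come further at the transition state? At the transition state, N5-C7 is further along than N9-C4. And do the two bonds change together or one after the other? Along the path N9-C4 lags behind N5-C7. At what point of the stretch does each of them reach its midway mark? N5-C7 is half changed at 46% of the stretch of the path in which the bonds change, and N9-C4 is half changed at 63% of that stretch. The path runs in one stage.

We go on along the path to N9-C4 and N5-C7 at the close of the stretch. 100% into the stretch of the path in which the bonds change, the electronic energy at B3LYP-D3(BJ)/def2-SVP in the gas phase stands at 9.5 kcal/mol below the complex of the two partners; N9-C4 is 1.60 Å long (bond order 0.85), N5-C7 is 1.48 Å long (0.99). At 100% of that stretch the path is not yet at its end: the energy there lies 8.7 kcal/mol above the minimum at the product end of the path. For the step as drawn, the calculation gives a reaction energy of -18.2 kcal/mol at B3LYP-D3(BJ)/def2-SVP in the gas phase, in electronic energy, between the minima at the two ends of the path.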